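`O=c1o[cH:2][cH:9][cH:4][cH:6]1.CC(=O)/[CH:8]=[CH:3]/Cl>>CC(=O)[C@@H:8]1[C@H:6]2C(=O)O[C@H:2]([CH:9]=[CH:4]2)[C@H:3]1Cl`

`O=c1o[cH:2][cH:9][cH:4][cH:6]1.CC(=O)/[CH:8]=[CH:3]/C(F)(F)F>>CC(=O)[C@H:8]1[C@@H:6]2C(=O)O[C@@H:2]([CH:9]=[CH:4]2)[C@@H:3]1C(F)(F)F`

Taken from left to right as drawn, each of the two reactions is a Diels-Alder reaction of a 2-pyrone with an alkene.

A single group separates the two: the chloro member carries a chlorine atom on C3 of the alkene, and the trifluoromethyl member carries a trifluoromethyl group there. The left-hand side of each reaction holds two separate molecules. One is the pyrone, a six-membered ring closed through a ring oxygen and a carbonyl carbon. The other is an open-chain alkene with its double bond between C8 and C3, and an acetyl group on C8. The right-hand side of each reaction holds one molecule, a bridged bicyclic lactone. Two bonds stand on the right-hand side that the left-hand side does not have: C6-C8 and C2-C3. Each joins a ring carbon of the pyrone to a carbon of the alkene. In the same reaction C8-C3 drops to a single bond, C6-C4 and C9-C2 each drop to a single bond, and C4-C9 rises to a double bond. The changed group sits directly on an atom whose bonds change, on both sides of the reaction. On the left-hand side its carbon C3 is an end of the alkene double bond, and on the right-hand side C3 holds the new bond to C2 and stands next to C8.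

The reaction energies compared are electronic ones, for the gas phase; a difference of 1.0 kcal/mol or less is too close to call; above that, the lower reaction energy is the more negative or less positive one; reactants and products keep the structures optimised at B3LYP-D3(BJ)/def2-SVP, at whichever level their energy is computed; one definition serves both members: right-hand side less left-hand side, taken between the separate, relaxed molecules of the two sides.

The chloro member's reaction energy at M06-2X/def2-TZVP amounts to -25.2 kcal/mol, the trifluoromethyl member's to -27.8 kcal/mol: a difference of 2.6 kcal/mol, and the trifluoromethyl member lies lower.

At ωB97M-V/def2-TZVP, -29.2 kcal/mol is computed as the reaction energy of the chloro member, -31.8 kcal/mol as that of the trifluoromethyl member; the trifluoromethyl member's reaction energy is the lower of the two, by 2.6 kcal/mol.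

On paper, the trifluoromethyl member's reaction forwards and the chloro member's backwards add up to an exchange, whose energy is the trifluoromethyl member's reaction energy less the chloro member's.

Putting ωB97M-V/def2-TZVP in place of M06-2X/def2-TZVP shifts the chloro member's reaction energy by -4.0 kcal/mol and the trifluoromethyl member's by -4.0 kcal/mol: the difference stays at -2.6 kcal/mol, the same to the tenth.

From 123 reactions of this class 168 pairs were formed and counted: the median sizes are 3.8 kcal/mol for the shift of a reaction energy and 0.3 kcal/mol for the change of a difference; in eight pairs out of ten the change stays at 0.5 kcal/mol or less; a lower member can be named at M06-2X/def2-TZVP in 108 pairs: at ωB97M-V/def2-TZVP the same member is lower in 97, the other in none, and the call is too close in 11; this pair is one of the pairs counted for the class.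

For a pair of the class that was not counted, the difference at ωB97M-V/def2-TZVP can be put equal to the one at M06-2X/def2-TZVP, a rule that is off by 0.5 kcal/mol or less eight times out of ten; the ranking is kept in 97 of 108 ranked pairs; one reaction energy alone shifts by 3.8 kcal/mol in the median, at least double the 0.3 kcal/mol of a difference; the 0.5 kcal/mol reflects how the differences scatter, not how accurate either level is.

The rule holds exactly here: the difference is the same to the tenth at both settings; the ranking is the same both times: the trifluoromethyl member lies lower at M06-2X/def2-TZVP and at ωB97M-V/def2-TZVP.

How often such an estimate holds was counted on some computed cases of the class; for further cases it may hold less often.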